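`C[C@:6]12C[C@@H](Cc3ccccc3)[C@H:9]([N:8]=[N:3]1)[N:7]=[N:5]2`

C6-N5 and N7-C9 are the two bonds that have to break in `C[C@:6]12C[C@@H](Cc3ccccc3)[C@H:9]([N:8]=[N:3]1)[N:7]=[N:5]2>>C[C:6]1=[N:3][N:8]=[CH:9][C@H](Cc2ccccc2)C1.[N:7]#[N:5]`, and no pair of atoms unbonded in the reactant ends up bonded. Read the left side first. The reactant `C[C@:6]12C[C@@H](Cc3ccccc3)[C@H:9]([N:8]=[N:3]1)[N:7]=[N:5]2` is a bicycle with two bridgeheads: C6, which carries the methyl group, and C9, which carries a hydrogen. Three two-atom bridges join them: the N3 and N8 pair, the N5 and N7 pair, and a carbon bridge made of a methylene group and the ring carbon that bears the benzyl group. Both nitrogen bridges are drawn with a nitrogen-nitrogen double bond. Each of the two breaking bonds joins a bridgehead to the N5 and N7 pair, one at each end of that pair. Cutting C6-N5 and N7-C9 releases this pair as dinitrogen, `[N:7]#[N:5]`. N5-N7, drawn double on the left, is triple on the right. What stays behind is a six-membered ring, `C[C:6]1=[N:3][N:8]=[CH:9][C@H](Cc2ccccc2)C1`, with the benzyl group still on its saturated ring carbon. In that ring C6-N3 rises to a double bond, C9-N8 rises to a double bond and N8-N3 drops to a single bond.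

As drawn, from left to right, this step is a retro-Diels-Alder loss of dinitrogen from the bridged adduct of an azine and an alkene or allene.

The structures leave three things open. How high is the saddle point between the two sides? From which point on the reactant side is that height counted? And how far does the number depend on the level at which the energy is taken?

The level is ωB97M-V/def2-TZVP//B3LYP-D3(BJ)/def2-SVP in the gas phase, the energies are given in electronic energy and a barrier is counted from the reactant at its lowest located minimum, unless something else is named. The calculation finds a 13.5 kcal/mol barrier in electronic energy above the reactant at its lowest located minimum at ωB97M-V/def2-TZVP//B3LYP-D3(BJ)/def2-SVP in the gas phase for the saddle point of this step.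

The reactant is a single molecule, so no separated partners enter the count. The zero just named is its lowest minimum. A second starting point is the minimum at which the path itself begins. From there the same saddle point has a 13.0 kcal/mol barrier in electronic energy above the minimum at the reactant end of the path at ωB97M-V/def2-TZVP//B3LYP-D3(BJ)/def2-SVP in the gas phase.

Now the level. The geometries stay fixed, and the energy alone is taken anew. With the saddle point and the minima on both sides kept as optimised at B3LYP-D3(BJ)/def2-SVP, the barrier in electronic energy above the reactant at its lowest located minimum in the gas phase comes to 10.7 kcal/mol at B3LYP-D3(BJ)/def2-SVP, 12.6 kcal/mol at M06-2X/6-311+G(d,p), 13.1 kcal/mol at PBE0-D3(BJ)/def2-TZVP, 13.9 kcal/mol at ωB97X-D/6-311+G(d,p) and 13.5 kcal/mol at ωB97M-V/def2-TZVP. Each of these values can also be read against the level of the geometries themselves. For the first of three such shifts, in electronic energy in the gas phase, the change from B3LYP-D3(BJ)/def2-SVP to M06-2X/6-311+G(d,p)//B3LYP-D3(BJ)/def2-SVP raises the barrier, counted from the reactant at its lowest located minimum, by 1.9 kcal/mol. Next, in electronic energy in the gas phase, the change from B3LYP-D3(BJ)/def2-SVP to PBE0-D3(BJ)/def2-TZVP//B3LYP-D3(BJ)/def2-SVP raises the barrier, counted from the reactant at its lowest located minimum, by 2.4 kcal/mol. Last, in electronic energy in the gas phase, the change from B3LYP-D3(BJ)/def2-SVP to ωB97X-D/6-311+G(d,p)//B3LYP-D3(BJ)/def2-SVP raises the barrier, counted from the reactant at its lowest located minimum, by 3.2 kcal/mol.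

Where does the step lead, once the dinitrogen has left the ring? The path ends in a -34.9 kcal/mol reaction energy in electronic energy between the minima at the two ends of the path at B3LYP-D3(BJ)/def2-SVP in the gas phase. The step comes to a -37.3 kcal/mol reaction energy in electronic energy between the minima at the two ends of the path at ωB97M-V/def2-TZVP//B3LYP-D3(BJ)/def2-SVP in the gas phase.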